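Let us start with the reactant, where every bond is still as drawn. Here it is with its labels: `C=[C:7](N)[CH:9](C)[C-:1]=[NH2+:2]`. Look at C9. It carries a methyl group and a hydrogen, and it is joined to two labelled carbons, C7 on one side and C1 on the other. C7 is the substituted carbon of a vinyl unit: it holds an amino group and a double bond to a terminal methylene. C1 is drawn with a negative formal charge and a double bond to N2, which is drawn with the positive charge.

Now the product: `C=[C:7](N)/[C:1]([NH2:2])=[CH:9]\C`. What has moved? The whole aminovinyl group has changed its place. C7 is now attached to C1, so C1-C7 forms, and C7-C9 breaks. As drawn, C1-N2 drops to a single bond and C1-C9 rises to a double bond, and the formal charges are gone. Which atoms close a ring on the way? C1, C7 and C9, three atoms, with N2 outside it.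

That leaves you with several questions. How high is the climb? Where on the path does the transition state lie? And how do C1-C7 and C7-C9 stand against each other there?

Two conventions, then we walk. On bonding, bond orders are Wiberg bond orders in the IAO basis and charges are IAO charges. On energies, the level is B3LYP-D3(BJ)/def2-SVP in the gas phase and the energies are given in electronic energy, unless something else is named; a barrier is counted from the minimum at the reactant end of the path.

Keep your eye on C7 and its two partners, C1 and C9, and read both distances at each stop. At our opening stop, 26% into the stretch of the path in which the bonds change, the electronic energy at B3LYP-D3(BJ)/def2-SVP in the gas phase stands at 24.9 kcal/mol above the minimum at the reactant end of the path; C1-C7 is 1.96 Å long (bond order 0.23), C7-C9 is 1.62 Å long (0.83).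

Next, go on to the top of the profile and look at the same two distances and bond orders again. There, 56% into that stretch the energy stands at 39.6 kcal/mol; C1-C7 is 1.71 Å long (bond order 0.65), C7-C9 is 1.82 Å long (0.52).

Where is the saddle point, then? In the calculation, the transition state comes at 56% of the stretch of the path in which the bonds change. And how is that position to be described? Judged by how far the bond changes have come, the transition state is central.

Which of the two bonds at C7 has come further at that point? The computed bond orders say that at the transition state, C7-C9 is less advanced than C1-C7.

Is there any pause on the way, any resting place for C7 between its two partners? The path has a single stage.

What does the migration cost? The top of the path corresponds to a barrier of 39.6 kcal/mol in electronic energy above the minimum at the reactant end of the path at B3LYP-D3(BJ)/def2-SVP in the gas phase. With the energy taken again on the same geometries, the result is a barrier of 42.0 kcal/mol in electronic energy above the minimum at the reactant end of the path at ωB97M-V/def2-TZVP//B3LYP-D3(BJ)/def2-SVP in the gas phase.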